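`CO[C:1](=[CH2:8])[N-:9][N+:6]#[C:7]c1ccc([N+](=O)[O-])cc1`

Let us start with what sits where on the board. C1 carries the methoxy group and is tied by a double bond to the methylene end, C8. At the other end of the chain, C7 carries the nitrophenyl group. Between them stand N9, drawn with the negative charge, and N6, drawn with the positive one. The step in front of us is `CO[C:1](=[CH2:8])[N-:9][N+:6]#[C:7]c1ccc([N+](=O)[O-])cc1>>CO[C:1]1=[N:9][N:6]=[C:7](c2ccc([N+](=O)[O-])cc2)[CH2:8]1`.

The step drawn here, read from left to right, is a 1,5-electrocyclisation of an N-vinyl nitrile imine.

The one new bond is C7-C8, and the product is drawn with a five-membered ring. In the same step C1-C8 drops to a single bond and N9-C1 rises to a double bond. C7-N6 is drawn triple on the left and double on the right.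

The saddle point and the minima on both sides are optimised at B3LYP-D3(BJ)/def2-SVP, and every other level we look at is a single point on those structures. How high is the barrier to this ring closure? How far does that number differ from level to level? And how much energy does the closure release at each level?

Energies are given in electronic energy at B3LYP-D3(BJ)/def2-SVP in the gas phase and a barrier is counted from the reactant at its lowest located minimum, unless something else is named.

We begin with the climb to the saddle point, where the calculation has a barrier of 16.7 kcal/mol at B3LYP-D3(BJ)/def2-SVP in the gas phase, in electronic energy, above the reactant at its lowest located minimum. The first single point yields a barrier of 16.0 kcal/mol at B3LYP-D3(BJ)/def2-TZVP//B3LYP-D3(BJ)/def2-SVP in the gas phase, in electronic energy, above the reactant at its lowest located minimum. With another functional and another basis set, we have a barrier of 16.7 kcal/mol at M06-2X/6-311+G(d,p)//B3LYP-D3(BJ)/def2-SVP in the gas phase, in electronic energy, above the reactant at its lowest located minimum. The remaining single point yields a barrier of 13.1 kcal/mol at ωB97M-V/def2-TZVP//B3LYP-D3(BJ)/def2-SVP in the gas phase, in electronic energy, above the reactant at its lowest located minimum.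

Now we turn to the product end of the path. On the same structures, we write down a reaction energy of -43.6 kcal/mol at B3LYP-D3(BJ)/def2-SVP in the gas phase, in electronic energy, between the reactant and the product, each at its lowest located minimum. Next on the board goes a reaction energy of -43.6 kcal/mol at B3LYP-D3(BJ)/def2-TZVP//B3LYP-D3(BJ)/def2-SVP in the gas phase, in electronic energy, between the reactant and the product, each at its lowest located minimum. Then comes a reaction energy of -51.6 kcal/mol at M06-2X/6-311+G(d,p)//B3LYP-D3(BJ)/def2-SVP in the gas phase, in electronic energy, between the reactant and the product, each at its lowest located minimum. The final entry in this column is a reaction energy of -56.2 kcal/mol at ωB97M-V/def2-TZVP//B3LYP-D3(BJ)/def2-SVP in the gas phase, in electronic energy, between the reactant and the product, each at its lowest located minimum.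

Back to the barriers, each one now set beside the value from the geometry's own level. From B3LYP-D3(BJ)/def2-SVP to B3LYP-D3(BJ)/def2-TZVP//B3LYP-D3(BJ)/def2-SVP the barrier, counted from the reactant at its lowest located minimum, moves by 0.7 kcal/mol: the two values count as about the same; both barriers are in electronic energy in the gas phase. Next, from B3LYP-D3(BJ)/def2-SVP to M06-2X/6-311+G(d,p)//B3LYP-D3(BJ)/def2-SVP the barrier, counted from the reactant at its lowest located minimum, moves by 0.0 kcal/mol: the two values count as about the same; both barriers are in electronic energy in the gas phase. Finally, from B3LYP-D3(BJ)/def2-SVP to ωB97M-V/def2-TZVP//B3LYP-D3(BJ)/def2-SVP the barrier, counted from the reactant at its lowest located minimum, falls by 3.6 kcal/mol; both barriers are in electronic energy in the gas phase.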